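`C/[CH:2]=[N+:4](/C)[O-:8].O=C1OC[CH:7]=[CH:9]1>>C[C@H:2]1[N:4](C)[O:8][C@@H:7]2COC(=O)[C@H:9]12`

`CC(=O)/[CH:2]=[N+:4](/C)[O-:8].O=C1OC[CH:7]=[CH:9]1>>CC(=O)[C@H:2]1[N:4](C)[O:8][C@@H:7]2COC(=O)[C@H:9]12`

Each of the two reactions drawn here, read from left to right, is a 1,3-dipolar cycloaddition of a nitrone to an alkene.

One group separates the two structures: the substituent on C2, a methyl group in the methyl member and an acetyl group in the acetyl member. One molecule in each member is a nitrone: C2 is doubly bonded to N4 and also holds one hydrogen, N4 has a positive formal charge and a methyl group of its own, and O8 on N4 has a negative formal charge. The other molecule, identical in the two members, is a five-membered unsaturated lactone whose ring double bond joins C9 and C7. C9 stands next to the lactone carbonyl carbon, and C7 next to the ring methylene carbon. Two bonds form in each reaction: C2-C9 and O8-C7. C2-N4 drops to a single bond, and C9-C7 drops to a single bond. The varied group sits directly on C2, an atom that gains a bond; in the acetyl member the acetyl carbonyl carbon is the atom attached to C2, and that carbonyl stays intact. Each product is bicyclic: a new five-membered isoxazolidine ring of C2, N4, O8, C7 and C9 shares C7 and C9 with the lactone ring, and neither product carries formal charges.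

At 1.0 kcal/mol or less a gap counts as too close to call; the geometries come from B3LYP-D3(BJ)/def2-SVP for both kinds of energy, the harmonic frequencies from the same level; both members' barriers are counted from the separated molecules; all barriers here come from one level, B3LYP-D3(BJ)/def2-SVP, in the gas phase; the free energies are for 298.15 K, each molecule taken as an ideal gas at 1 atm; two freely moving molecules have become one body at the saddle point, which trades translation and rotation for vibration, and the free energy counts this trade where the electronic energy does not. The members are compared by their endo transition states, and the exo ones are left out.

The methyl member's barrier stands at 4.9 kcal/mol and the acetyl member's at 7.0 kcal/mol in electronic energy; the gap is 2.1 kcal/mol, and the lower barrier is the methyl member's.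

In free energy, the methyl member has a barrier of 20.5 kcal/mol and the acetyl member one of 21.5 kcal/mol, a gap of 1.0 kcal/mol: too close to call.

Between electronic energy and free energy the two barriers move by +15.6 kcal/mol (the methyl member) and +14.5 kcal/mol (the acetyl member); the gap, the acetyl member's barrier less the methyl member's, goes from +2.1 kcal/mol to +1.0 kcal/mol: a move of 1.1 kcal/mol.

For the 211 pairs counted in this class, which 286 reactions make up, a barrier's move has a median size of 14.6 kcal/mol, a gap's move one of 0.5 kcal/mol, and eight of ten gaps move by no more than 0.8 kcal/mol; the order that is called in electronic energy, in 136 pairs, stands in free energy in 116, is turned round in none and is too close to call in 20; this pair is one of those counted.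

Should a further pair of this class come up, take the gap in electronic energy as the estimate of the gap in free energy, usually to within 0.8 kcal/mol; the barriers themselves move at least twice as far: 14.6 kcal/mol in the median against 0.5 kcal/mol; these numbers leave aside how near the harmonic treatment comes to the truth.

The gap of this pair moves by 1.1 kcal/mol, which lies beyond the 0.8 kcal/mol that covers eight cases of ten; the pair's order, called in electronic energy, comes too close to call in free energy.

How often such an estimate holds was counted on some computed cases of the class; for further cases it may hold less often.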